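`C=[C:8]1[CH-:2][C:1](C)(C)[NH2+:9]1`

Which bonds have to break and change order among C1, C2, C8 and N9 in `C=[C:8]1[CH-:2][C:1](C)(C)[NH2+:9]1>>C=[C:8]([CH:2]=[C:1](C)C)[NH2:9]`?

The bonds that change in this step: a carbon-nitrogen bond breaks and a carbon-carbon single bond becomes a double bond; the members of its class, steps that start from one molecule, drawn from a public data set and recomputed here, share this pattern. In the steps of one class the same bonds change and the same ones share an atom; the members have at most 10 non-hydrogen atoms.

Take the reactant as drawn. It is a four-membered ring of C1, C2, C8 and N9, and both of its formal charges stand on ring atoms: N9 is a positively charged nitrogen with two hydrogens, and C2 is a negatively charged carbon with one hydrogen. N9 and C2 have no bond to each other; C1 and C8 link them. C1 bears two methyl groups and is bonded to N9 and to C2. C8 carries a methylene group outside the ring through a double bond, and its two ring neighbours are C2 and N9. The bond to break is C1-N9, and the ring opens there. C1-C2 rises to a double bond. The product is an uncharged open-chain diene, in which N9 is an amino group held by C8 alone and C1 bears only carbon substituents.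

Both barriers are electronic energies in the gas phase, counted from the minimum at the reactant end of the path, on geometries from B3LYP-D3(BJ)/def2-SVP. Between M06-2X/def2-TZVP and ωB97M-V/def2-TZVP this step's barrier moves by -0.7 kcal/mol: from 10.3 kcal/mol to 9.6 kcal/mol. The 87 steps of its class computed alike show -0.9 kcal/mol in the median for that change, eight of ten between -1.5 kcal/mol and -0.3 kcal/mol: this step lies inside that span. For a next step of this class computed alike, add the class's median to its barrier at M06-2X/def2-TZVP and allow 0.6 kcal/mol either way for the barrier at ωB97M-V/def2-TZVP: the sum lay that near in eight of ten or more of the steps counted. If nothing is added, this step's barrier at M06-2X/def2-TZVP is 0.7 kcal/mol off the one at ωB97M-V/def2-TZVP; with the median added the sum reads 9.4 kcal/mol and misses by 0.2 kcal/mol: within the allowance. The 87 steps counted include this step.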